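Question: for the shift of the methyl group from carbon to nitrogen in `[H]/[N:7]=[C:9](/[CH3:5])OC1CC1`, which gives `CN[C-]=[O+]C1CC1`, describe the course of the reaction along its path, and state where the transition state lies and how high the barrier is.

Answer. Two bonds carry the reaction as drawn. C5-N7 forms, and C5-C9 breaks. The labelled reaction is `[H]/[N:7]=[C:9](\OC1CC1)[CH3:5]>>C1CC1[O+]=[C-:9][NH:7][CH3:5]`. In the reactant the methyl carbon C5 is attached to C9. C9 is also doubly bonded to N7 and singly bonded to the oxygen that bears the cyclopropyl ring. N7 carries one hydrogen. In the product C5 is attached to N7, which keeps its hydrogen and remains joined to C9, now by a single bond. C9 is now drawn with a formal negative charge and a double bond to the oxygen, which is drawn with a formal positive charge. The cyclopropyl ring is the same on both sides of the arrow.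

C5 leaves one end of the C9-N7 linkage and arrives at the other end, so the three reacting atoms C5, N7 and C9 make up a three-membered ring at the transition state. No other atom changes its neighbours.

Three questions are open. Where along the path does the transition state lie? How far has each of the two bonds come at a given point of the path? How high is the barrier?

Two conventions come in ahead of the numbers. For the energies, the level is B3LYP-D3(BJ)/def2-SVP in the gas phase and the energies are given in electronic energy, unless something else is named; a barrier is counted from the minimum at the reactant end of the path. For the bonds, the bond orders are of Wiberg's kind, in the IAO basis.

Does the path run through an intermediate? According to the calculation, the path has a single stage.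

The thing to watch in the molecule on the way up is the methyl carbon between its two partners, that is, its distance to N7 and its distance to C9. The calculation gives that at 25% of the stretch of the path in which the bonds change the electronic energy at B3LYP-D3(BJ)/def2-SVP in the gas phase is 86.3 kcal/mol above the minimum at the reactant end of the path, with C5-N7 at 1.94 Å (bond order 0.26), C5-C9 at 1.75 Å (0.76).

Next comes the top of the path. The calculation finds that the transition state lies at 39% of the stretch of the path in which the bonds change, and judged by how far the bond changes have come, the transition state is central. For the height of that point the calculation gives a barrier of 92.5 kcal/mol in electronic energy above the minimum at the reactant end of the path at B3LYP-D3(BJ)/def2-SVP in the gas phase. On the same geometries, a second calculation gives a barrier of 89.9 kcal/mol in electronic energy above the minimum at the reactant end of the path at ωB97M-V/def2-TZVP//B3LYP-D3(BJ)/def2-SVP in the gas phase.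

How are the two bond changes placed on the path? In the calculation C5-N7 reaches half of its change at 40% of the stretch of the path in which the bonds change, and C5-C9 reaches half of its change at 41% of that stretch.

What remains is the product end of the stretch. The things to look at there are once more the two distances from the methyl carbon, and also the energy at which the path arrives. By the calculation, at 99% of the stretch of the path in which the bonds change the electronic energy at B3LYP-D3(BJ)/def2-SVP in the gas phase is 61.9 kcal/mol above the minimum at the reactant end of the path, with C5-N7 at 1.49 Å (bond order 0.96), C5-C9 at 2.20 Å (0.07).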